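`C=[C:7]([O:2]O)[CH:8]=[O:1]`

Let us read the groups off the drawing, and keep your eye on the two neighbouring carbons C7 and C8: `C=[C:7]([O:2]O)[CH:8]=[O:1]>>C=[C:7]1[O:1][CH:8]1[O:2]O`. Two carbon-oxygen bonds form, a carbon-oxygen bond breaks and a carbon-oxygen double bond becomes a single bond: this step and the other members of its class, steps that start from one molecule, taken from two public data sets and computed anew, share this pattern of bonds. The class takes in which changing bonds share an atom and leaves out all else in a structure; in size the members go up to 10 non-hydrogen atoms. What do those atoms carry in `C=[C:7]([CH:8]=[O:1])[O:2]O`? You find three groups on C7: a methylene end joined by a carbon-carbon double bond, a hydroperoxy group bound through O2, and the formyl carbon C8. And C8? It bears one hydrogen and the double-bonded oxygen O1, which makes the molecule an aldehyde with the hydroperoxy group on the carbon next to the carbonyl carbon. Now take the two oxygens in turn. The hydroperoxy group changes carbon: C7-O2 breaks, and C8-O2 forms in the same step. The carbonyl oxygen bonds to the neighbouring carbon: C7-O1 forms, and C8-O1 drops to a single bond. At the saddle point the reacting atoms form a ring of four atoms. What comes out? In `C=[C:7]1[O:1][CH:8]1[O:2]O` a three-membered ring of C7, C8 and O1 is new; C7 now bears the methylene end, and C8 bears the hydroperoxy group and its hydrogen. Barriers from the minimum at the reactant end of the path, in electronic energy, in the gas phase, on geometries optimised at B3LYP-D3(BJ)/def2-SVP. At M06-2X/def2-TZVP this step's barrier is 93.5 kcal/mol, at ωB97M-V/def2-TZVP 89.4 kcal/mol: a move by -4.1 kcal/mol. For that change the class's median is -3.0 kcal/mol over 72 steps computed alike; eight of ten lie between -3.9 kcal/mol and -2.4 kcal/mol; this step lies under the lower end of that span. An estimate for a next step of the class computed alike: its barrier at M06-2X/def2-TZVP and the class's median on top, 0.9 kcal/mol either way, for the barrier at ωB97M-V/def2-TZVP; eight of ten or more of the counted steps bear that out. Taken as it is, this step's barrier at M06-2X/def2-TZVP misses the one at ωB97M-V/def2-TZVP by 4.1 kcal/mol; adding the median gives 90.5 kcal/mol and leaves 1.1 kcal/mol: outside the allowance. The 72 steps counted include this step.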